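`O=[S@@:1](c1ccc(F)cc1)[O:8][CH2:3][CH:9]=[CH2:7]>>O=[S:1](c1ccc(F)cc1)([CH2:7][CH:9]=[CH2:3])=[O:8]`

`COC(=O)c1ccc([S@@:1](=O)[O:8][CH2:3][CH:9]=[CH2:7])cc1>>COC(=O)c1ccc([S:1](=O)([CH2:7][CH:9]=[CH2:3])=[O:8])cc1`

The two reactions drawn here belong to one class: read from left to right, each is a [2,3] rearrangement of an allyl sulfinate to an allyl sulfone.

The 4-fluorophenyl member and the 4-(methoxycarbonyl)phenyl member share everything around the sulfur and the allyl chain. Each starts as an allyl ester of an aryl sulfinic acid: S1 carries one doubly bonded oxygen, an aryl ring and O8. O8 is tied to the allyl chain through C3, which runs on to C9 and ends in the terminal alkene carbon C7. The same changes happen in both reactions. The new bond C7-S1 forms at the alkene end of the chain, and C3-O8 breaks at the oxygen end. The allyl double bond changes place: C7-C9 drops to a single bond and C9-C3 rises to a double bond. O8 stays on sulfur, and O8-S1 rises to a double bond. The reacting atoms S1, O8, C3, C9 and C7 form a ring of five atoms in the transition state.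

One group is changed, the substituent on the aryl ring: a fluorine atom in the 4-fluorophenyl member, a methoxycarbonyl ester group in the 4-(methoxycarbonyl)phenyl member. It stands on the ring carbon opposite the one bonded to S1, neither on an atom that gains or loses a bond nor next to one. The products are allyl aryl sulfones: S1 holds two doubly bonded oxygens, the aryl ring and C7, and C3 is the new terminal alkene carbon.

At 1.0 kcal/mol or less a gap counts as too close to call; every barrier below is an electronic energy in the gas phase; both members' barriers are counted from the reactant at its lowest located minimum; one set of geometries, from B3LYP-D3(BJ)/def2-SVP, serves both levels.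

At M06-2X/def2-TZVP the barrier is 38.6 kcal/mol for the 4-fluorophenyl member and 37.3 kcal/mol for the 4-(methoxycarbonyl)phenyl member: the 4-(methoxycarbonyl)phenyl member has the lower barrier, by 1.3 kcal/mol.

At ωB97M-V/def2-TZVP one finds a barrier of 37.2 kcal/mol for the 4-fluorophenyl member and of 36.2 kcal/mol for the 4-(methoxycarbonyl)phenyl member: 1.0 kcal/mol apart, and so too close to call.

From M06-2X/def2-TZVP to ωB97M-V/def2-TZVP the 4-fluorophenyl member's barrier moves by -1.4 kcal/mol and the 4-(methoxycarbonyl)phenyl member's by -1.1 kcal/mol; the gap between the two, counted as the 4-(methoxycarbonyl)phenyl member's barrier less the 4-fluorophenyl member's, changes from -1.3 kcal/mol to -1.0 kcal/mol, by 0.3 kcal/mol.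

Across 69 counted pairs of 54 reactions in this class, the sizes of the moves have these medians: 1.3 kcal/mol for a barrier, 0.2 kcal/mol for a gap; for eight of ten gaps the move is 0.5 kcal/mol or less; the order that is called at M06-2X/def2-TZVP, in 46 pairs, stands at ωB97M-V/def2-TZVP in 40, is turned round in none and is too close to call in 6; the class's count takes in this pair too.

Where a further pair of the class comes in, the gap at M06-2X/def2-TZVP stands for the gap at ωB97M-V/def2-TZVP, give or take 0.5 kcal/mol in eight cases of ten; a barrier by itself moves by 1.3 kcal/mol in the median, at least twice as far as a gap (0.2 kcal/mol); these numbers leave aside how near either level comes to the truth.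

This pair's gap moves by 0.3 kcal/mol, within the allowance of 0.5 kcal/mol; the order of the two is called at M06-2X/def2-TZVP and too close to call at ωB97M-V/def2-TZVP.

How often such an estimate holds was counted on some computed cases of the class; for further cases it may hold less often.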